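`Cl[C:3]1=[C:5](c2ncco2)[O:7][C:4](=[O:2])[C:10]1=[O:9]`

Look for O7-C4 and C4-C10 as you read the reaction: `Cl[C:3]1=[C:5](c2ncco2)[O:7][C:4](=[O:2])[C:10]1=[O:9]>>[O+:2]#[C-:4].Cl[C:3]([C:5](c1ncco1)=[O:7])=[C:10]=[O:9]`. The step drawn here, read from left to right, is a loss of carbon monoxide from a furan-2,3-dione to an alpha-oxoketene. What is the reactant? You have a five-membered ring of C3, C5, O7, C4 and C10. C3 carries the chlorine, C5 carries an oxazole ring through that ring's carbon between its nitrogen and oxygen, C4 carries O2 as a carbonyl group, and C10 carries O9 as a carbonyl group. Which bonds break? O7-C4 and C4-C10, the two bonds that hold C4 in the ring. Which bonds form between atoms that were apart? None. What becomes of C4? C4 and O2 leave as carbon monoxide, drawn with a triple bond, a positive charge on O2 and a negative charge on C4. And the other product? It is an open chain. O7-C5 rises to a double bond, giving a ketone at C5. C3-C5 drops to a single bond. C10-C3 rises to a double bond, and C10 is now the central carbon of the ketene, double-bonded to C3 and to O9. A barrier is counted from the reactant at its lowest located minimum; nothing was optimised in a solvent model: the gas-phase geometries are kept, and the energy in such a model is computed on them as they are; all barriers rest on electronic energies from B3LYP-D3(BJ)/def2-SVP. For this step a barrier of 36.3 kcal/mol in a conductor-like polarizable continuum model of acetonitrile stands beside one of 37.8 kcal/mol in the SMD (solvation model based on density) continuum model of acetonitrile: the change of model shifts the barrier by +1.5 kcal/mol. In the class as counted, 368 steps, eight of ten shifts lie from +0.9 kcal/mol to +1.5 kcal/mol, around a median of +1.2 kcal/mol; this step belongs to those counted and lies at the upper edge of that span. Should a further step of the class come up, to get the barrier in the SMD model of acetonitrile, add 1.2 kcal/mol to the one in the conductor-like model of acetonitrile; the margin that goes with the estimate is 0.3 kcal/mol, the span's greatest distance from the median; no error of a continuum model is in that margin, only the spread of the shift. For the step at hand, 36.3 kcal/mol plus 1.2 kcal/mol gives 37.5 kcal/mol; in the SMD model of acetonitrile the calculation finds 37.8 kcal/mol; the gap, 0.3 kcal/mol, lies inside the margin; with nothing added the gap would be 1.5 kcal/mol.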